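`C[C:1]1=[CH:8][C:6](=O)[C@H:3]1c1cccnc1`

Question: which bonds change, and between which labelled atoms, when the four-membered ring of this ketone opens?

As drawn, a methyl group sits on C1, a pyridine ring on C3 and a carbonyl oxygen on C6, in the reaction `C[C:1]1=[CH:8][C:6](=O)[C@H:3]1c1cccnc1>>C/[C:1]([CH:8]=[C:6]=O)=[CH:3]\c1cccnc1`. As drawn, from left to right, this step is an electrocyclic ring opening of a cyclobutenone to a vinylketene.

The reactant is a four-membered carbocycle of C1, C8, C6 and C3, in that order around the ring. C1 and C8 are joined by the one carbon-carbon double bond of the ring; C1 bears the methyl group, and C8 bears one hydrogen. C6 is the carbonyl carbon and lies between C8 and C3. C3 is the one saturated ring atom: it bears one hydrogen and the pyridine ring, and it is a stereocentre as drawn. The pyridine ring is bonded to C3 through a carbon separated from the ring nitrogen by one further carbon. C3 is bonded to C1, so the two substituents stand on neighbouring ring atoms.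

Four bonds change in this step. C6-C3 breaks, and this one break opens the ring. C6-C8 rises to a double bond, C8-C1 drops to a single bond, and C1-C3 rises to a double bond. The carbon-oxygen double bond on C6 is drawn the same on both sides.

The product is an open chain with two new double bonds. C6 now bears C8 and the oxygen, each by a double bond, and C3 is no longer a stereocentre. As drawn, the methyl group and the pyridine ring stand on the same side of the C1-C3 double bond.

Both barriers count from the minimum at the reactant end of the path, at B3LYP-D3(BJ)/def2-SVP, with geometries and harmonic frequencies of that level, as an ideal gas at 298.15 K and 1 atm; in this class one molecule passes through the saddle point. A Gibbs free energy of activation adds to the electronic barrier the changes in zero-point energy, thermal enthalpy and, times minus the temperature, entropy. The barrier goes from 20.6 kcal/mol in electronic energy to 19.2 kcal/mol in free energy: by -1.4 kcal/mol. Over 96 counted reactions of the class: a median of -1.4 kcal/mol, -2.0 kcal/mol to -1.0 kcal/mol for four in five; here it lies inside that range. What to try on a further reaction of the class: take off 1.4 kcal/mol, allow a margin of 0.6 kcal/mol; at least four cases in five stayed inside that. Here: 20.6 kcal/mol less 1.4 kcal/mol leaves 19.2 kcal/mol, against 19.2 kcal/mol computed: 0.0 kcal/mol apart, inside the margin.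

How often such an estimate holds was counted on some computed cases of the class; for further cases it may hold less often.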